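`CC(=O)[N-:9][N+:8](C)=[CH2:3].C[C:5]#[C:2]Br`

Two bonds have to be made here: C3-C2 forms and N9-C5 forms. Nothing on my list is marked as breaking. Let me lay out the pieces. One partner is `CC(=O)[N-:9][N+:8](C)=[CH2:3]`. C3 is its terminal methylene carbon, doubly bonded to N8, which carries a methyl group and a formal positive charge. N9 sits next to N8, carries the formal negative charge, and bears the acetyl group. The other partner is `C[C:5]#[C:2]Br`. C2 is the alkyne carbon with the bromine. C5 is the alkyne carbon with the methyl group.

Now I join them. C3 goes to C2, N9 goes to C5, and a ring closes. The product is `CC(=O)[N:9]1[N:8](C)[CH2:3][C:2](Br)=[C:5]1C`. I count the ring atoms as drawn: N9, N8, C3, C2, C5. Five members. Inside it, C3-N8 drops to a single bond. The triple bond C2-C5 is drawn as a double bond in the product. The formal charges on the two nitrogens are gone.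

That is the bookkeeping. Now my questions. How high is the barrier? Where on the path does the transition state lie? Do the two new bonds change as a pair, or one after the other? How do the two distances stand near the reactant end, and how near the product end?

I need conventions before any number. On the energies: what follows is electronic energy at B3LYP-D3(BJ)/def2-SVP in the gas phase wherever nothing else is named, with each barrier counted from the complex of the two partners. On the bonds: by bond order is meant the Wiberg bond order in the IAO basis, by charge the IAO charge.

I start at the reactant end and look at the two gaps, carbon to carbon and nitrogen to carbon. In the calculation, 2% into the stretch of the path in which the bonds change, the electronic energy at B3LYP-D3(BJ)/def2-SVP in the gas phase stands at 10.1 kcal/mol above the complex of the two partners; C3-C2 is 2.61 Å long (bond order 0.08), N9-C5 is 2.75 Å long (0.05).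

Next I want the top of the profile. The computed path has a 15.0 kcal/mol barrier in electronic energy above the complex of the two partners at B3LYP-D3(BJ)/def2-SVP in the gas phase. A single-point check on the same geometry gives a 17.8 kcal/mol barrier in electronic energy above the complex of the two partners at ωB97M-V/def2-TZVP//B3LYP-D3(BJ)/def2-SVP in the gas phase.

Where is that top? By the computed path, the transition state comes at 22% of the stretch of the path in which the bonds change. And its character: judged by how far the bond changes have come, the transition state is early.

Is there any stop on the way, an intermediate? The path runs in one stage.

Now the sequence question. What does the order look like? Along the path C3-C2 changes before N9-C5.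

I can pin that to positions on the path. For the carbon-carbon bond, C3-C2 reaches half of its change at 30% of the stretch of the path in which the bonds change. For the nitrogen-carbon bond, N9-C5 reaches half of its change at 55% of that stretch.

What remains is the product end. I look at the ring there and ask how the two new bonds stand, and where the energy is. Toward the product, 74% into the stretch of the path in which the bonds change, the electronic energy at B3LYP-D3(BJ)/def2-SVP in the gas phase stands at 27.3 kcal/mol below the complex of the two partners; C3-C2 is 1.53 Å long (bond order 0.98), N9-C5 is 1.69 Å long (0.83).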